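Start with what you can read off the drawing: `C[C@H:2]1[CH:8]=[C:7](c2ccco2)[CH2:1][N:5]=[N:6]1>>C/[CH:2]=[CH:8]/[C:7](c1ccco1)=[CH2:1].[N:5]#[N:6]`. Look at the left side first. The ring has six members, and two neighbouring members are nitrogen atoms joined by a double bond. N6 is bonded to C2, and C2 carries a methyl group and a hydrogen. N5 is bonded to C1, a methylene carbon. C1 is joined to C7, and C7 carries the furan ring through the ring carbon next to the oxygen. C7 is double-bonded to C8, which holds one hydrogen and links the ring back to C2. So each nitrogen has a carbon neighbour, and each of those carbons stands next to the C7-C8 double bond. C1 is the one that has the carbon bearing the furan ring beside it.

What has to happen on the way to the right side? C2-N6 breaks and C1-N5 breaks, so two bonds are lost. C2-C8 rises to a double bond and C7-C1 rises to a double bond, while C8-C7 drops to a single bond. N5-N6 ends as the triple bond of dinitrogen. The methyl group stays on C2 and the furan ring stays on C7.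

The step drawn here, read from left to right, is a retro-Diels-Alder loss of dinitrogen from a 3,6-dihydropyridazine to a diene.

What would you expect from these structures alone? A forecaster who saw no number of the calculation reasoned as follows. The forecaster reasoned that the release of dinitrogen would be strongly exothermic, so the transition state should lie early. The forecaster expected a path in one stage, through a single transition state with no intermediate. The two bonds that break would not be equivalent, in the forecaster's view. The forecaster held that a centre forming at C1 should be stabilised by conjugation with the furan ring and the C7-C8 double bond, but was mistaken about the furan ring, which sits on the middle carbon of that allyl unit and is only cross-conjugated. The forecaster also wrongly held that a centre forming at C2 should have only allylic stabilisation and a weak effect from the methyl group; in fact this centre is conjugated with the furan ring through the C7-C8 double bond. The forecaster concluded that C1-N5 would lengthen first, with C2-N6 following. The forecaster argued that both carbon-nitrogen bonds would have to weaken at once, so a barrier should remain despite the energy released.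

Now follow the atoms along the path. Energies are given in electronic energy at B3LYP-D3(BJ)/def2-SVP in the gas phase, unless something else is named, and a barrier is counted from the minimum at the reactant end of the path. Charges are IAO charges and bond orders are Wiberg bond orders in the IAO basis. The thing to watch is the pair of breaking carbon-nitrogen bonds, each with its length and its bond order. Take a point near the start of the stretch in which the bonds change. 4% into the stretch of the path in which the bonds change, the electronic energy at B3LYP-D3(BJ)/def2-SVP in the gas phase stands at 3.2 kcal/mol above the minimum at the reactant end of the path; C2-N6 is 1.63 Å long (bond order 0.84), C1-N5 is 1.55 Å long (0.90).

Where does the transition state lie? The transition state lies at 28% of the stretch of the path in which the bonds change. How high is that saddle point? The calculation finds a barrier of 9.0 kcal/mol in electronic energy above the minimum at the reactant end of the path at B3LYP-D3(BJ)/def2-SVP in the gas phase. Beside it stands a barrier of 12.3 kcal/mol in electronic energy above the minimum at the reactant end of the path at ωB97M-V/def2-TZVP//B3LYP-D3(BJ)/def2-SVP in the gas phase. On the height, the blind forecast of 31.0 kcal/mol for the barrier in electronic energy above the minimum at the reactant end of the path at B3LYP-D3(BJ)/def2-SVP in the gas phase lies 22.0 kcal/mol over the calculated value. The blind forecast that the transition state would be early holds: judged by how far the bond changes have come, the transition state is early.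

Do the two bonds change together or one after the other? Take each bond on its own: C2-N6 reaches half of its change at 32% of the stretch of the path in which the bonds change, and C1-N5 reaches half of its change at 39% of that stretch. Now the sequence: the blind forecast that C1-N5 would change before C2-N6 along the path has the numbers leaning against it: they put C2-N6 ahead, though not by enough on every measure for a firm call. The forecast that the path would run in one stage holds: the path runs in one stage.

Go on beyond the saddle point and look at the same two bonds once more. 52% into the stretch of the path in which the bonds change, the electronic energy at B3LYP-D3(BJ)/def2-SVP in the gas phase stands at 0.6 kcal/mol above the minimum at the reactant end of the path; C2-N6 is 2.12 Å long (bond order 0.23), C1-N5 is 2.02 Å long (0.30). At 52% of that stretch the path is not yet at its end: the energy there lies 32.1 kcal/mol above the minimum at the product end of the path. The step has a reaction energy in electronic energy between the minima at the two ends of the path at B3LYP-D3(BJ)/def2-SVP in the gas phase that comes to -31.5 kcal/mol.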